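What could the forecaster see, and what not? The forecaster saw the structures and the bonds that change; it saw no barrier and no length. The step under question is `O=C(c1nc[nH]c1[C@:1](OCC(F)(F)F)([NH+:8]1CCCC1)[O-:2])Nc1ccc(cc1)N.c1ccc[nH:4][c:9]1=[O:11]>>c1nc(c([C@:1]([N:8]2CCCC2)([OH:2])OCC(F)(F)F)[nH]1)C(Nc1ccc(cc1)N)=O.c1cc[c:9]([n:4]c1)[OH:11]`. The step is a proton relay through 2-pyridone which converts a zwitterionic tetrahedral adduct into the neutral form.

What can anyone read off the drawing? On the left, C1 carries O2 with a formal negative charge and N8 with a formal positive charge. N8 sits in a five-membered ring and bears H8. In the pyridone, N4 bears H4, and C9 bears O11 by a double bond as drawn. On the right both formal charges are gone: O2-H4 and H8-O11 are new bonds, while N8-H8 and N4-H4 are lost. Two things remain to be known: how high the barrier stands, and where H8 and H4 sit at the saddle point.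

The forecaster reasoned that the separated charges would make the reactant very high in energy in the gas phase. It expected the removal of those charges to release more than enough energy to pay for the tautomer on the right, which it mistook for the less favourable one; in the gas phase the free hydroxypyridine is slightly more stable than the pyridone. The forecaster thought that both transfers could stay nearly linear in the cyclic arrangement. It assumed that the loss of zero-point energy in the two stretching modes would bring the free energy barrier down further.

The forecaster judged the alkoxide to be the strongest base present and the pyridone hydrogen to be fairly acidic. It expected the N4-H4 bond to be clearly stretched at the transition state. It reasoned that O11 would gain basicity only as N4 lost its proton. H8 should therefore stay closer to N8 in the transition state, with the H8-O11 contact left open.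

What do the energies say? OrbMol v2 (a neural network potential) gave both geometries and energies. For all that follows, counting starts at the minimum at the start of the path, with gas-phase free energy (low modes treated after Grimme, 1 atm and 298 K); at the start of the path the molecules lie together as one complex. The balance of the step comes to a 2.1 kcal/mol reaction energy, from start to end of the path, the products lying together as one complex. The guess that the step would release energy overall did not hold at this level, counted from complex to complex. And the climb? The calculation returns a 6.8 kcal/mol barrier. The blind guess of 3.0 kcal/mol for the barrier came out 3.8 kcal/mol too low. A single arrangement and conformer of the partners was followed, and a lower one is not ruled out.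

Where do the hydrogens sit? Any length needs a yardstick. The two bonds that break begin with N8-H8 at 1.04 Å in the path's first minimum and an N4-H4 distance of 1.03 Å at the start of the path. The two that form have an O2-H4 separation of 1.00 Å at the product end and an H8-O11 distance of 0.99 Å in the path's last minimum.

The optimised saddle point shows O2-H4 at 1.42 Å in the transition structure and an N8-H8 distance of 1.41 Å in the transition state. Lengths alone give one measure, and bond orders give a second. GFN2-xTB supplied the bond orders, of Wiberg's kind. The substrate's side of the relay shows O2-H4 with a bond order of 0.22 in the transition structure and N8-H8 with a bond order of 0.31. The pyridone's side shows N4-H4 with a bond order of 0.66 and H8-O11 with a bond order of 0.54. Between heavy atoms the same structure has C1-O2 with a bond order of 1.17 and O11-C9 with a bond order of 1.31.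

How far has H4 moved from the ring nitrogen? The saddle point has N4-H4 measuring 1.12 Å in the transition structure. The forecast of 1.30 Å for N4-H4 ended up 0.18 Å too long. N4-H4 at the transition state, 1.12 Å, is shorter than N8-H8, 1.41 Å.

One length remains to be asked about. The saddle point shows H8-O11 of length 1.13 Å at the saddle. The forecast of 1.40 Å for H8-O11 proved 0.27 Å too long. The potential was built to copy ωB97M-V/def2-TZVPD. A fit to DFT on like steps lowered the energy of the saddle point by three tenths of a kcal/mol. A hydrogen bond that is not drawn joins H8 to a carbonyl oxygen of the substrate at the start.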